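`C=[CH:7][N:1](C)[C:2](O)=[O:9]`

What happens to the shift of C7 from N1 to O9 when the methyl group on C2 is replaced by a hydroxy group?

Let us begin with what stays the same. In both reactions N1 is bonded to a methyl group, to C2 and to C7, and C7 belongs to a double bond with a methylene end. C2 is double-bonded to O9. The same atoms move in both: C7 leaves N1 and ends up on O9. C7-O9 forms and N1-C7 breaks. N1-C2 rises to a double bond, and C2-O9 drops to a single bond. At the transition state the reacting atoms form a ring of four atoms: N1, C2, O9 and C7.

The hydroxy member is `C=[CH:7][N:1](C)[C:2](O)=[O:9]>>C=[CH:7][O:9]/[C:2](O)=[N:1]/C`, and the methyl member is `C=[CH:7][N:1](C)[C:2](C)=[O:9]>>C=[CH:7][O:9]/[C:2](C)=[N:1]/C`. The one difference sits on C2. This atom is bonded to both N1 and O9, and it neither gains nor loses a neighbour in the step; only the orders of its two ring bonds change. The varied group stands directly on a reacting atom.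

What does a change at that spot do to the barrier? Does it touch the bond that breaks at N1, the bond that forms at O9, or both? And where does each reaction end?

Take the barrier. Unless something else is named, an energy here is an electronic energy at ωB97M-V/def2-TZVP on geometries from B3LYP-D3(BJ)/def2-SVP in the gas phase, and a barrier is counted from the minimum at the reactant end of the path. For the swap on C2, going from the methyl member to the hydroxy member raises the barrier in electronic energy above the minimum at the reactant end of the path at ωB97M-V/def2-TZVP//B3LYP-D3(BJ)/def2-SVP in the gas phase by 10.0 kcal/mol, from 59.8 kcal/mol to 69.8 kcal/mol.

Now look at each saddle point in turn. The bond orders are of Wiberg's kind, in the IAO basis, at B3LYP-D3(BJ)/def2-SVP. N1 is a direct neighbour of C2. The next bond to ask about is N1-C7, the one that breaks. How long is it at each transition state? N1-C7 at the transition state of the methyl member, 1.83 Å, is shorter than that bond at the transition state of the hydroxy member, 1.88 Å.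

O9 is the other neighbour of C2, and it takes up C7. How long is the new bond at each saddle point? The optimised structures have C7-O9 at 1.75 Å at the transition state of the hydroxy member and C7-O9 at 1.72 Å at the transition state of the methyl member.

Which bond has come further in each member? At the transition state of the hydroxy member, N1-C7 and C7-O9 are about equally far along, and at the transition state of the methyl member, C7-O9 and N1-C7 are about equally far along. How do the two members compare over both bonds? The two members are about the same in the mean share of their change in bond order that the two forming and breaking bonds have made and the synchronicity, all at the transition state.

Where on the path does the saddle point stand? The transition state is central in both members.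

And where does each step end? The reaction energy in electronic energy between the minima at the two ends of the path at ωB97M-V/def2-TZVP//B3LYP-D3(BJ)/def2-SVP in the gas phase for the hydroxy member, 24.5 kcal/mol, is higher than that for the methyl member, 16.4 kcal/mol.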